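Which bonds have to be made and broken? We read them off the board: `F[C:3]([CH:2]=[CH2:6])=[CH2:8].Fc1cc(F)cc(C[CH:7]=[O:4])c1>>Fc1cc(F)cc(C[C@H:7]2[CH2:8][C:3](F)=[CH:2][CH2:6][O:4]2)c1`. C8-C7 and C6-O4 form. C7-O4 drops to a single bond, C8-C3 and C2-C6 each drop to a single bond, and C3-C2 rises to a double bond. The drawn product has a ring of six atoms: O4, C7, C8, C3, C2 and C6. C3 keeps its fluorine, and C7 keeps its methylene link to the difluorinated benzene ring.

As drawn, from left to right, this step is a hetero-Diels-Alder reaction of a diene with a heterodienophile.

At the saddle point the reacting atoms form a ring of six atoms, and the shape is endo. We take that saddle point and the minima on both sides as optimised at B3LYP-D3(BJ)/def2-SVP; every other level we use is a single point on those geometries.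

So we put our questions on the board. How high does this saddle point stand at the geometry's own level? What do the other levels give for the same structures? How far does each of them lie from the geometry's own level?

The setting, unless another is named: electronic energy, B3LYP-D3(BJ)/def2-SVP, the gas phase, with a barrier measured from the separated molecules. We begin with the geometry's own number, a 16.0 kcal/mol barrier in electronic energy above the separated molecules at B3LYP-D3(BJ)/def2-SVP in the gas phase. The first single point gives a 26.8 kcal/mol barrier in electronic energy above the separated molecules at B3LYP/def2-SVP//B3LYP-D3(BJ)/def2-SVP in the gas phase. The second yields a 19.1 kcal/mol barrier in electronic energy above the separated molecules at ωB97X-D/def2-SVP//B3LYP-D3(BJ)/def2-SVP in the gas phase. The third comes out as a 22.7 kcal/mol barrier in electronic energy above the separated molecules at ωB97M-V/def2-TZVP//B3LYP-D3(BJ)/def2-SVP in the gas phase.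

What about the two ends of the path? For the geometry's own level, the calculation has a reaction energy that comes to -28.8 kcal/mol in electronic energy between the separate, relaxed molecules of the two sides at B3LYP-D3(BJ)/def2-SVP in the gas phase. The first single point gives a reaction energy that comes to -21.8 kcal/mol in electronic energy between the separate, relaxed molecules of the two sides at B3LYP/def2-SVP//B3LYP-D3(BJ)/def2-SVP in the gas phase. Beside it we write a reaction energy that comes to -34.4 kcal/mol in electronic energy between the separate, relaxed molecules of the two sides at ωB97X-D/def2-SVP//B3LYP-D3(BJ)/def2-SVP in the gas phase. The third entry is a reaction energy that comes to -29.2 kcal/mol in electronic energy between the separate, relaxed molecules of the two sides at ωB97M-V/def2-TZVP//B3LYP-D3(BJ)/def2-SVP in the gas phase.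

Now we return to the barriers and take the levels in the same order, each against the geometry's own. At B3LYP-D3(BJ)/def2-SVP, in electronic energy, the D3(BJ) dispersion term lowers the barrier, counted from the separated molecules, by 10.8 kcal/mol. Next on the board, from B3LYP-D3(BJ)/def2-SVP to ωB97X-D/def2-SVP//B3LYP-D3(BJ)/def2-SVP the barrier, counted from the separated molecules, rises by 3.1 kcal/mol; both barriers are in electronic energy in the gas phase. And for the third level, from B3LYP-D3(BJ)/def2-SVP to ωB97M-V/def2-TZVP//B3LYP-D3(BJ)/def2-SVP the barrier, counted from the separated molecules, rises by 6.7 kcal/mol; both barriers are in electronic energy in the gas phase.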